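`Br[C:6]([CH:2]=[CH2:3])=[CH2:1].C1CC1[CH:8]=[O:4]>>Br[C:6]1=[CH:2][CH2:3][C@H:8](C2CC2)[O:4][CH2:1]1`

`Br[C:6]([CH:2]=[CH2:3])=[CH2:1].CC(C)[CH:8]=[O:4]>>CC(C)[C@@H:8]1[CH2:3][CH:2]=[C:6](Br)[CH2:1][O:4]1`

Each of the two reactions drawn here, read from left to right, is a hetero-Diels-Alder reaction of a diene with a heterodienophile.

The single change between the two structures lies in the aldehyde: the cyclopropyl member carries a cyclopropyl group on the carbonyl carbon C8, and the isopropyl member carries an isopropyl group on that atom. The partner of the aldehyde is the same in both members, a diene with the four-carbon chain C1, C6, C2, C3, in which C1 and C3 are the two methylene ends and the inner carbon C6 bears a bromine atom. The aldehyde provides the carbon-oxygen double bond C8-O4 as the heterodienophile, and C8 also bears one hydrogen. In both members, two bonds form: C3-C8 joins one diene end to the carbonyl carbon, and C1-O4 joins the other diene end to the carbonyl oxygen. C8-O4, C3-C2 and C6-C1 each drop to a single bond, and C2-C6 rises to a double bond. The varied group thus sits directly on C8, an atom that gains a bond. The products are six-membered cyclic ethers whose ring runs O4, C1, C6, C2, C3, C8; the bromine stays on C6, and C8 is a stereocentre.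

The kind of energy and the medium stay the same throughout: electronic energy, in the gas phase; the two barriers have the same kind of zero: the separated molecules; two barriers that lie 1.0 kcal/mol or less apart count as too close to call; the energies at both levels rest on the geometries optimised at B3LYP-D3(BJ)/def2-SVP.

At B3LYP-D3(BJ)/def2-SVP the calculation gives 24.4 kcal/mol for the cyclopropyl member and 21.8 kcal/mol for the isopropyl member: the isopropyl member has the lower barrier, by 2.6 kcal/mol.

The barriers at B3LYP-D3(BJ)/def2-TZVP are 27.7 kcal/mol for the cyclopropyl member and 25.4 kcal/mol for the isopropyl member: the two lie 2.3 kcal/mol apart, and the isopropyl member has the lower barrier.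

The change from B3LYP-D3(BJ)/def2-SVP to B3LYP-D3(BJ)/def2-TZVP moves the cyclopropyl member's barrier by +3.3 kcal/mol and the isopropyl member's by +3.6 kcal/mol; the isopropyl member's barrier less the cyclopropyl member's makes a gap of -2.6 kcal/mol before the change and of -2.3 kcal/mol after, a move of 0.3 kcal/mol.

Across 509 counted pairs of 516 reactions in this class, by size, the median move is 3.8 kcal/mol for a barrier and 0.3 kcal/mol for a gap, and eight gaps of ten move by 0.9 kcal/mol or less; counted over the 357 pairs whose gap is called at B3LYP-D3(BJ)/def2-SVP: the same order at B3LYP-D3(BJ)/def2-TZVP in 334, the other order in 1, too close to call in 22; the count takes in this pair too.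

If a further pair of this class is in question, what the gap is at B3LYP-D3(BJ)/def2-SVP serves as the estimate at B3LYP-D3(BJ)/def2-TZVP, and eight of ten stay within 0.9 kcal/mol of that; the barriers themselves move at least twice as far: 3.8 kcal/mol in the median against 0.3 kcal/mol; these numbers are on the change of level alone, not on how true either level is.

For this pair the gap's move is 0.3 kcal/mol: within the 0.9 kcal/mol that covers eight cases of ten; and the order stands: the lower barrier is the isopropyl member's at B3LYP-D3(BJ)/def2-SVP and at B3LYP-D3(BJ)/def2-TZVP.

How often such an estimate holds was counted on some computed cases of the class; for further cases it may hold less often.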